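The bonds to be made and broken stand in the reaction as drawn, `C[CH2:1][C:8][N:6](C)C>>C/[CH:1]=[CH:8]\[N:6](C)C`: H1-C8 forms and H1-C1 breaks. The step drawn here, read from left to right, is a 1,2-shift of hydrogen in a singlet carbene. On the left stands the carbene `C[CH2:1][C:8][N:6](C)C`. Its carbene carbon, C8, carries no hydrogen and has two partners as drawn: N6, which bears two methyl groups, and C1. C1 is a methylene carbon, holding H1, a second hydrogen and a methyl group. On the right stands the enamine `C/[CH:1]=[CH:8]\[N:6](C)C`. H1 passes from C1 to C8, where it joins N6 and C1 as the third partner. C1 keeps its methyl group and the second hydrogen. C1-C8 rises to a double bond, and the drawing places the methyl group on C1 and N6 on C8 on the same side of it. The comparison is of electronic energies in the gas phase; one set of geometries, optimised at B3LYP-D3(BJ)/def2-SVP, serves both levels; reaction energies are differences between the reactant and the product, each at its lowest located minimum. At M06-2X/def2-TZVP this step's reaction energy is -29.8 kcal/mol; at ωB97M-V/def2-TZVP it is -27.9 kcal/mol: the reaction energy shifts by +1.9 kcal/mol. For this class (117 counted steps), shifts run from +1.8 kcal/mol to +3.1 kcal/mol in eight cases of ten, with a median of +2.5 kcal/mol; this step, one of those counted, lies inside that span. For a further step of this class, the class's rule gives that step's reaction energy at ωB97M-V/def2-TZVP as the one at M06-2X/def2-TZVP plus 2.5 kcal/mol, with a margin of 0.7 kcal/mol (how far that span reaches from its median); what the margin covers is the shift's spread among the counted steps, not the error of either level. For this step the rule yields -29.8 kcal/mol plus 2.5 kcal/mol, that is -27.3 kcal/mol, against -27.9 kcal/mol at ωB97M-V/def2-TZVP, 0.6 kcal/mol away, inside the margin.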